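`O=[c:3]1[o:7][n:5][c:2](-[c:9]2ccc(C3CC3)cc2)[o:8]1`

C9-N5 has to be made, and C9-C2, N5-O7 and C3-O8 have to be broken, in `O=[c:3]1[o:7][n:5][c:2](-[c:9]2ccc(C3CC3)cc2)[o:8]1>>O=[C:3]=[O:7].c1c[c:9]([N:5]=[C:2]=[O:8])ccc1C1CC1`. The step drawn here, read from left to right, is a loss of carbon dioxide from a dioxazolone to an isocyanate (the Lossen type).

What is the starting molecule? The reactant `O=[c:3]1[o:7][n:5][c:2](-[c:9]2ccc(C3CC3)cc2)[o:8]1` is one molecule with a five-membered ring and a benzene ring, linked by a single bond. Round the five-membered ring the atoms run C3, O7, N5, C2, O8 and back to C3.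

What does each ring atom carry? C3 is bound to both ring oxygens, O7 and O8, and also bears a carbonyl oxygen outside the ring. N5 stands between O7 and C2 and carries no further group. C2 stands between N5 and O8 and bears the benzene ring through C9.

What sits beyond C9? C9 is a carbon of the benzene ring, and its two ring neighbours each carry a hydrogen. On the carbon opposite C9 stands a cyclopropyl group. None of its bonds changes in this step.

Where do the breaking bonds lie? N5-O7 and C3-O8 are both bonds of the ring, and breaking them gives two fragments: O7 stays with C3, while N5, C2 and O8 stay joined. C9-C2 is the link between the two rings, and it breaks as well. One bond forms in all of this, C9-N5.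

What is new in the products? In `O=[C:3]=[O:7]`, O7-C3 rises to a double bond, and C3 bears its two oxygens alone. In `[O:8]=[C:2]=[N:5][c:9]1ccc(C2CC2)cc1`, C9 is bound to N5 in place of C2, C2-O8 rises to a double bond, and C2 bears N5 and O8 alone.

Gas phase, electronic energies, barriers from the reactant at its lowest located minimum; the geometries come from B3LYP-D3(BJ)/def2-SVP. 49.6 kcal/mol at M06-2X/def2-TZVP, 45.0 kcal/mol at ωB97M-V/def2-TZVP: this step's barrier moves by -4.6 kcal/mol between the two. Eight of ten of the 132 steps of its class computed alike show a move between -4.8 kcal/mol and -3.6 kcal/mol, with a median of -4.2 kcal/mol: this step lies inside that span. Add the class's median to a barrier at M06-2X/def2-TZVP: in eight of ten or more of these steps the sum lay within 0.6 kcal/mol of the barrier at ωB97M-V/def2-TZVP; on a next step of the class allow for as much. This step's own sum, 45.4 kcal/mol, misses its barrier at ωB97M-V/def2-TZVP by 0.4 kcal/mol: within the allowance.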